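The forecaster could see the two drawn structures, the bonds that change, the level of theory and the medium; it could see no number from the calculation. The reactant is `C#CNNC`, with labels `[CH:5]#[C:6][NH:3][NH:8][CH3:2]`, and the product is `[H]/N=[NH+]/[C-]=C\C`, with labels `[H]/[N:8]=[NH+:3]/[C-:6]=[CH:5]\[CH3:2]`. In the reactant the methyl carbon C2 is bonded to N8. In the product it is bonded to C5, the carbon that closes the chain N8, N3, C6, C5. Between the two drawings C2-C5 forms and C2-N8 breaks. At the saddle point the reacting atoms form a ring of five atoms.

The forecaster reasoned that a saturated methyl group would have to bridge N8 and C5 while bound only weakly to each. It argued that such a group has no lone pair and no pi system to support a bridging position, so that the transfer should be costly. On the lengths, the forecaster expected both partial bonds to C2 to be stretched and roughly equal, with the forming bond expected to be slightly the longer of the two. The forecaster thought that the charge separation drawn in the product would find no support from a surrounding medium, and it concluded that the product should lie above the reactant. The forecaster inferred that the transition state should be late, with the new carbon-carbon bond expected to be largely developed and the carbon-nitrogen bond expected to be substantially broken.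

Geometry comes before energy. The calculation gives 2.28 Å for C2-C5 and 2.28 Å for C2-N8 at the transition state. For the electronic side of the same picture a convention is needed: by bond order is meant the Wiberg bond order in the IAO basis, by charge the IAO charge, at B3LYP-D3(BJ)/def2-SVP on the data set's geometries. The calculation gives C2-C5 with a bond order of 0.42 at the transition state and C2-N8 with a bond order of 0.49. On each bond's share of its change: C2-C5 has made 41% of its change in bond order, and C2-N8 has made 53% of its change in bond order. On average the two forming and breaking bonds stand at 47% of their change in bond order. The chain between N8 and C5 shows C6-C5 with a bond order of 2.39, N3-C6 with a bond order of 1.27 and N3-N8 with a bond order of 1.27. The calculation also gives a synchronicity of 0.87 at the transition state. On the migrating carbon and its two partners it finds C2 with a charge of -0.43 e at the transition state, N8 with a charge of -0.35 e and C5 with a charge of -0.18 e.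

The question of height needs its own convention: what follows is electronic energy at B3LYP-D3/TZVP in the gas phase wherever nothing else is named, with each barrier counted from the reactant as the data set optimised it on its own. The RGD1 data set reports no path followed from this saddle point at a DFT level; it assigned the saddle point to this reaction with a trained classifier; the energies, at B3LYP-D3/TZVP, are the set's own, and the bond orders and charges are ours, at B3LYP-D3(BJ)/def2-SVP on the set's geometries. The calculation gives an 81.7 kcal/mol barrier in electronic energy at B3LYP-D3/TZVP in the gas phase (above the reactant as the data set optimised it on its own). Between the two sides it gives a 10.4 kcal/mol reaction energy in electronic energy at B3LYP-D3/TZVP in the gas phase (between the molecules of the two sides, each as the data set optimised it on its own). For the back reaction it gives a reverse barrier of 71.3 kcal/mol in electronic energy at B3LYP-D3/TZVP in the gas phase (above the product as the data set optimised it on its own).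

The verdicts can now be taken item by item. On the forming bond: the blind forecast of 2.12 Å for C2-C5 at the transition state was 0.16 Å too short. On the breaking bond: the forecast of 2.02 Å for C2-N8 was 0.26 Å too short. On the position of the saddle point: the blind forecast that the transition state would be late does not hold: the saddle point is central. On the barrier: the blind forecast of 48.0 kcal/mol for the barrier in electronic energy at B3LYP-D3/TZVP in the gas phase (above the reactant as the data set optimised it on its own) was 33.7 kcal/mol too low.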